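`COC(=O)[C:4]1=[C:8](C(F)(F)F)[C@@H:2]2CC[C@H:1]1[C:5]2=[O:7]>>COC(=O)[C:4]1=[CH:1]CC[CH:2]=[C:8]1C(F)(F)F.[C-:5]#[O+:7]`

`CC(=O)OC[C:4]1=[C:8](C(F)(F)F)[C@H:2]2CC[C@@H:1]1[C:5]2=[O:7]>>CC(=O)OC[C:4]1=[CH:1]CC[CH:2]=[C:8]1C(F)(F)F.[C-:5]#[O+:7]`

Taken from left to right as drawn, the one reaction is a cheletropic loss of carbon monoxide from a cyclic ketone to a diene and so is the other.

The left-hand side of both the methoxycarbonyl member and the acetoxymethyl member is one bicyclic ketone: a ring of six carbons in which two bridgehead carbons are also joined through a carbonyl carbon. The right-hand side of both consists of two separate molecules: a ring of six carbons with two carbon-carbon double bonds, and carbon monoxide. In the labelled drawings, the bridgeheads are C1 and C2, the carbonyl group is C5 with O7, and the ring double bond on the left-hand side is C8-C4. The same changes apply to both members. C1-C5 and C2-C5 break, and C5 and O7 stand apart from the ring on the right-hand side. C5-O7 rises to a triple bond. C2-C8 rises to a double bond, C4-C1 rises to a double bond, and C8-C4 drops to a single bond. The one changed group stands on C4 on each side. In the methoxycarbonyl member, C4 carries the methoxycarbonyl group through that group's carbonyl carbon; in the acetoxymethyl member, C4 carries the acetoxymethyl group through that group's methylene carbon. C4 is thus one of the atoms whose bonds change, and on each side the group is next to C1 and C8, both of which are bonded to C4.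

Lower means more negative or less positive, and a lower member is named only where the two differ by more than 1.0 kcal/mol; the four numbers rest on the structures optimised at B3LYP-D3(BJ)/def2-SVP, on which the harmonic frequencies are computed at the same level; both reaction energies are defined alike: the difference between the separate, relaxed molecules of the two sides, with the left-hand side subtracted; the four reaction energies are computed at B3LYP-D3(BJ)/def2-SVP for the gas phase; in the zero-point-corrected energy each molecule's electronic energy is raised by the zero-point energy of its harmonic vibrations. The methoxycarbonyl member has a reaction energy of 9.7 kcal/mol in electronic energy, the acetoxymethyl member one of 12.3 kcal/mol; the difference comes to 2.6 kcal/mol, and the lower value belongs to the methoxycarbonyl member. Taken in the zero-point-corrected energy, the reaction energy is 5.8 kcal/mol in the methoxycarbonyl member's case and 8.3 kcal/mol in the acetoxymethyl member's: the methoxycarbonyl member is lower in reaction energy by 2.5 kcal/mol. The difference, the acetoxymethyl member's reaction energy less the methoxycarbonyl member's, is what a formal exchange would cost or give: the acetoxymethyl member's reaction forwards together with the methoxycarbonyl member's backwards. The methoxycarbonyl member's reaction energy shifts by -3.9 kcal/mol between electronic energy and the zero-point-corrected energy; the acetoxymethyl member's shifts by -4.0 kcal/mol; the difference was +2.6 kcal/mol and becomes +2.5 kcal/mol: a change of 0.1 kcal/mol. For 320 pairs from 264 reactions of the class, a pair's difference changes by a median of 0.1 kcal/mol, against 4.1 kcal/mol for a reaction energy alone, both as sizes; in eight pairs out of ten the change is 0.3 kcal/mol or less; of 192 pairs with a lower member in electronic energy, that member is still the lower in the zero-point-corrected energy in 178, the other one in none, and the call is too close in 14; this pair was itself counted. In the case of one more pair from this class, take the difference in the zero-point-corrected energy to be its value in electronic energy: within 0.3 kcal/mol of that value eight times out of ten; the ranking is kept in 178 of 192 ranked pairs; single reaction energies are shifted at least twice as much, 4.1 kcal/mol against 0.1 kcal/mol in the median; the 0.3 kcal/mol reflects how the differences scatter, not how accurate the harmonic treatment is. Held against that rule, this pair's difference changes by 0.1 kcal/mol, within the rule's 0.3 kcal/mol; in electronic energy as in the zero-point-corrected energy, the lower reaction energy belongs to the methoxycarbonyl member.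

How often such an estimate holds was counted on some computed cases of the class; for further cases it may hold less often.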